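`C[C:9]1([CH3:3])C[C:2](O)=[N:1][O:4]1`

Two bonds carry this rearrangement: C9-C3 breaks and C3-C2 forms, so that a methyl group leaves one ring carbon and arrives at another. The whole change is `C[C:9]1([CH3:3])C[C:2](O)=[N:1][O:4]1>>C[C-:9]1C[C@@:2](O)([CH3:3])[N:1]=[O+:4]1`. In the reactant `C[C:9]1([CH3:3])C[C:2](O)=[N:1][O:4]1` the five-membered ring holds C9 with two methyl groups, a methylene carbon, C2 with its hydroxyl group, then N1 and O4. C2 is drawn with a double bond to N1, and O4 links N1 back to C9. In the product `C[C-:9]1C[C@@:2](O)([CH3:3])[N:1]=[O+:4]1` the methyl carbon C3 stands on C2 beside the hydroxyl group, C2-N1 drops to a single bond, the double bond is drawn between N1 and O4, and the formal charges are a negative one on C9 and a positive one on O4. A neutral ring is thus turned into a charge-separated one.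

At the saddle point the reacting atoms form a ring of four atoms. The saddle point and the minima on both sides were optimised at B3LYP-D3(BJ)/def2-SVP; the other levels are single points on those geometries. Two questions are open. How high is the barrier for moving a methyl group in this way? And how much does the number move when the level changes?

On conventions, what follows is electronic energy at B3LYP-D3(BJ)/def2-SVP in the gas phase wherever nothing else is named, with each barrier counted from the minimum at the reactant end of the path. For the migration the geometry's own level yields a barrier of 78.7 kcal/mol in electronic energy above the minimum at the reactant end of the path at B3LYP-D3(BJ)/def2-SVP in the gas phase. The charge-separated product comes with a 43.0 kcal/mol reaction energy in electronic energy between the minima at the two ends of the path at B3LYP-D3(BJ)/def2-SVP in the gas phase.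

Next comes the first of the two single-point levels. Here the methyl shift has a barrier of 83.4 kcal/mol in electronic energy above the minimum at the reactant end of the path at M06-2X/def2-TZVP//B3LYP-D3(BJ)/def2-SVP in the gas phase. As for the difference, set against B3LYP-D3(BJ)/def2-SVP, M06-2X/def2-TZVP//B3LYP-D3(BJ)/def2-SVP raises the barrier, counted from the minimum at the reactant end of the path, by 4.8 kcal/mol, both in electronic energy in the gas phase. The two ends of the path are separated by a 45.8 kcal/mol reaction energy in electronic energy between the minima at the two ends of the path at M06-2X/def2-TZVP//B3LYP-D3(BJ)/def2-SVP in the gas phase.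

The remaining level is treated in the same way. The computed result is a barrier of 82.7 kcal/mol in electronic energy above the minimum at the reactant end of the path at ωB97M-V/def2-TZVP//B3LYP-D3(BJ)/def2-SVP in the gas phase, and the product side shows a 45.4 kcal/mol reaction energy in electronic energy between the minima at the two ends of the path at ωB97M-V/def2-TZVP//B3LYP-D3(BJ)/def2-SVP in the gas phase. For this saddle point, set against B3LYP-D3(BJ)/def2-SVP, ωB97M-V/def2-TZVP//B3LYP-D3(BJ)/def2-SVP raises the barrier, counted from the minimum at the reactant end of the path, by 4.0 kcal/mol, both in electronic energy in the gas phase.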